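`C/[N:7]=[CH:6]/[C:4](C(F)(F)F)=[C:9](/C)[CH3:3]`

Study notes, one step. Groups first. N7 carries a methyl group and is doubly bound to C6, which bears one hydrogen. C6 is joined to C4, and C4 carries the trifluoromethyl group. C4 is doubly bound to C9. C9 carries a methyl group and also the methyl carbon C3, and H3 is one of the hydrogens on C3.

The reaction as drawn: `C/[N:7]=[CH:6]/[C:4](C(F)(F)F)=[C:9](/C)[CH3:3]>>C[NH:7]/[CH:6]=[C:4](/C(F)(F)F)[C:9](C)=[CH2:3]`.

The step drawn here, read from left to right, is a [1,5] sigmatropic shift of hydrogen from a methyl group, cis to the imine carbon and facing the lone pair of nitrogen, to the nitrogen of a 1-azadiene, giving a dienamine.

Reading across the drawing, H3-N7 forms and H3-C3 breaks. C3-C9 rises to a double bond, and so does C4-C6. C9-C4 drops to a single bond, and so does C6-N7.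

What would one expect from these structures alone? The forecaster pictured a pericyclic shift with the double bonds walking one position along the chain. It reasoned that the breaking bond and the forming bond would be partly present at the same time, with neither leading. The forecaster expected the hydrogen to sit roughly midway between C3 and N7, which would make the transition state central. A single stage was expected, with no intermediate and no shoulder. The forecaster thought the substituents would modulate the barrier and leave the mechanism alone. It reasoned that the trifluoromethyl group on C4 would stabilise charge developing along C3 and C4, and that nitrogen as the acceptor would make the shift easier than in the all-carbon parent. The forecaster concluded that these features would offset part of the inherent cost of the transfer.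

Now along the path. Unless something else is named, an energy here is an electronic energy at B3LYP-D3(BJ)/def2-SVP in the gas phase, and a barrier is counted from the minimum at the reactant end of the path. Also, the bond orders are of Wiberg's kind, in the IAO basis.

Watch H3 between C3 and N7: 26% into the stretch of the path in which the bonds change, the electronic energy at B3LYP-D3(BJ)/def2-SVP in the gas phase stands at 12.8 kcal/mol above the minimum at the reactant end of the path; H3-N7 is 1.69 Å long (bond order 0.12), H3-C3 is 1.12 Å long (0.79).

Where does the transition state lie? The transition state lies at 48% of the stretch of the path in which the bonds change. The blind forecast that the transition state would be central holds: judged by how far the bond changes have come at the transition state, 51% on average (under 40% early, over 60% late), the transition state is central; the per cent of the stretch says where it lies on the way, which is another measure. The blind forecast that the path would run in one stage holds: the path has a single stage.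

And the sequence of the two bonds? H3-C3 is half changed at 47% of the stretch of the path in which the bonds change, and H3-N7 is half changed at 49% of that stretch. The blind forecast that the two bonds would change together along the path is left without a verdict here.

How high is the barrier? The calculation gives a 25.5 kcal/mol barrier in electronic energy above the minimum at the reactant end of the path at ωB97M-V/def2-TZVP//B3LYP-D3(BJ)/def2-SVP in the gas phase. Beside it stands a 21.6 kcal/mol barrier in electronic energy above the minimum at the reactant end of the path at B3LYP-D3(BJ)/def2-SVP in the gas phase. The blind forecast of 31.0 kcal/mol for the barrier in electronic energy above the minimum at the reactant end of the path at B3LYP-D3(BJ)/def2-SVP in the gas phase came out 9.4 kcal/mol too high.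

Back to H3, with C3 and N7 once more in view: 94% into the stretch of the path in which the bonds change, the electronic energy at B3LYP-D3(BJ)/def2-SVP in the gas phase stands at 5.6 kcal/mol above the minimum at the reactant end of the path; H3-N7 is 1.02 Å long (bond order 0.82), H3-C3 is 1.89 Å long (0.06). The point at 94% of that stretch is not the path's end: its energy stands 7.8 kcal/mol above the minimum at the product end of the path. The step has a reaction energy in electronic energy between the minima at the two ends of the path at B3LYP-D3(BJ)/def2-SVP in the gas phase that comes to -2.2 kcal/mol.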